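Bonds to make and break in `C1C[CH:8]([B:1]2OCCO2)C1.C[C:3](=[O:4])[OH:9]>>C1C[CH2:8]C1.C[C:3]([O:4][B:1]1OCCO1)=[O:9]`: B1-O4 and C8-H9 form, B1-C8 and H9-O9 break. The step drawn here, read from left to right, is a protonolysis of a carbon-boron bond by a carboxylic acid through a six-membered ring.

Reading the drawing, left partner: a cyclobutane ring of four carbons, with C8 as the ring carbon that carries boron and keeps its own hydrogen. B1 sits in a five-membered ring made of boron, two oxygens and two carbons. Those two ring oxygens stay on B1 on both sides of the arrow, and they carry no labels. Right partner: acetic acid, where C3 holds a methyl group, the double-bonded O4 and O9, and O9 holds H9.

On the product side, the former H9 sits on C8, which leaves bare cyclobutane, and B1 sits on O4. H9 goes from oxygen to carbon and boron goes from carbon to oxygen, so each partner hands one atom to the other. The acid's two oxygens swap roles as drawn: C3-O4 drops to a single bond and O9-C3 rises to a double bond. Walking round the reacting atoms gives B1, O4, C3, O9, H9, C8 and back to B1, which makes six atoms.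

Open for me: where the transition state lies, how high it stands, and how the four bonds relate along the way.

Conventions: the level is B3LYP-D3(BJ)/def2-SVP in the gas phase and the energies are given in electronic energy, unless something else is named; a barrier is counted from the complex of the two partners. Also, bond orders are Wiberg bond orders in the IAO basis and charges are IAO charges.

Now the path, with B1-O4 and C8-H9 as the pair to look at. 2% into the stretch of the path in which the bonds change, the electronic energy at B3LYP-D3(BJ)/def2-SVP in the gas phase stands at 14.9 kcal/mol above the complex of the two partners; B1-O4 is 2.00 Å long (bond order 0.29), C8-H9 is 2.35 Å long (0.01), B1-C8 is 1.58 Å long (0.94), H9-O9 is 0.98 Å long (0.80).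

Where does the transition state lie? The transition state lies at 57% of the stretch of the path in which the bonds change. The atom to watch there is H9, with its bonds to O9 and C8. 57% into the stretch of the path in which the bonds change, the electronic energy at B3LYP-D3(BJ)/def2-SVP in the gas phase stands at 34.3 kcal/mol above the complex of the two partners; B1-O4 is 1.55 Å long (bond order 0.69), C8-H9 is 1.35 Å long (0.35), B1-C8 is 1.81 Å long (0.59), H9-O9 is 1.28 Å long (0.38).

How high is the barrier? The calculation gives a barrier of 34.3 kcal/mol in electronic energy above the complex of the two partners at B3LYP-D3(BJ)/def2-SVP in the gas phase. Beside it stands a barrier of 33.9 kcal/mol in electronic energy above the complex of the two partners at ωB97M-V/def2-TZVP//B3LYP-D3(BJ)/def2-SVP in the gas phase.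

Do C8-H9 and H9-O9 change together or one after the other? Along the path H9-O9 and C8-H9 change together.

Which of the two forming bonds has come further at the transition state? At the transition state, C8-H9 is less advanced than B1-O4.

And the two bonds on boron, B1-O4 against B1-C8? At the transition state, B1-C8 is less advanced than B1-O4.

And the two bonds on C8, B1-C8 against C8-H9? B1-C8 and C8-H9 are about equally far along at the transition state.

How far have the four bonds moved at that point, taken as a set? The four forming and breaking bonds have made 48% of their change in bond order at the transition state, on average: by that measure (under 40% early, over 60% late) it is central; where it lies on the way, in per cent of the stretch, is another measure.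

The path has a single stage.

At 57% of the stretch of the path in which the bonds change the path is not yet at its end: the energy there lies 45.6 kcal/mol above the minimum at the product end of the path. The step has a reaction energy of -11.3 kcal/mol in electronic energy between the minima at the two ends of the path at B3LYP-D3(BJ)/def2-SVP in the gas phase.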